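`O=[C:4]1[CH:9]=[CH:6][C@@H:7]1OC(F)(F)F`

I begin with the reactant as drawn. C4 is the carbonyl carbon. C7 is bonded to C4 and carries one hydrogen and the trifluoromethoxy group. C9 and C6 are joined by a double bond, and these four carbons make a ring of four atoms. The step as drawn is `O=[C:4]1[CH:9]=[CH:6][C@@H:7]1OC(F)(F)F>>O=[C:4]=[CH:9]/[CH:6]=[CH:7]/OC(F)(F)F`.

I compare the two sides. C4-C7 breaks, so the ring opens. C4-C9 rises to a double bond. C6-C7 rises to a double bond as well, and C9-C6 drops to a single bond. I now have the bond changes, so I can name the step.

The step drawn here, read from left to right, is an electrocyclic ring opening of a cyclobutenone to a vinylketene.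

The saddle point and the minima on both sides were optimised at B3LYP-D3(BJ)/def2-SVP. Every other level here is a single point on those structures. How high is the barrier at each level? What is the reaction energy at each? How far do these numbers differ from level to level?

Here the level is B3LYP-D3(BJ)/def2-SVP in the gas phase, energies are told in electronic energy and a barrier is measured from the reactant at its lowest located minimum, save where something else is named.

I start with the level of the geometry, where the calculation has a 20.8 kcal/mol barrier at B3LYP-D3(BJ)/def2-SVP in the gas phase, in electronic energy, above the reactant at its lowest located minimum. Next on my list stands a 20.7 kcal/mol barrier at B3LYP/def2-SVP//B3LYP-D3(BJ)/def2-SVP in the gas phase, in electronic energy, above the reactant at its lowest located minimum. I turn to another name and write down a 23.9 kcal/mol barrier at M06-2X/6-311+G(d,p)//B3LYP-D3(BJ)/def2-SVP in the gas phase, in electronic energy, above the reactant at its lowest located minimum. Then comes a 25.4 kcal/mol barrier at ωB97X-D/def2-SVP//B3LYP-D3(BJ)/def2-SVP in the gas phase, in electronic energy, above the reactant at its lowest located minimum. The final barrier on my list is a 24.1 kcal/mol barrier at ωB97X-D/def2-TZVP//B3LYP-D3(BJ)/def2-SVP in the gas phase, in electronic energy, above the reactant at its lowest located minimum.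

Now I look at the product side, in the same order of levels. I begin with a -7.6 kcal/mol reaction energy at B3LYP-D3(BJ)/def2-SVP in the gas phase, in electronic energy, between the reactant and the product, each at its lowest located minimum. Beside it I set a -9.2 kcal/mol reaction energy at B3LYP/def2-SVP//B3LYP-D3(BJ)/def2-SVP in the gas phase, in electronic energy, between the reactant and the product, each at its lowest located minimum. The next entry is a -5.8 kcal/mol reaction energy at M06-2X/6-311+G(d,p)//B3LYP-D3(BJ)/def2-SVP in the gas phase, in electronic energy, between the reactant and the product, each at its lowest located minimum. Then I note a -3.5 kcal/mol reaction energy at ωB97X-D/def2-SVP//B3LYP-D3(BJ)/def2-SVP in the gas phase, in electronic energy, between the reactant and the product, each at its lowest located minimum. The list closes with a -5.7 kcal/mol reaction energy at ωB97X-D/def2-TZVP//B3LYP-D3(BJ)/def2-SVP in the gas phase, in electronic energy, between the reactant and the product, each at its lowest located minimum.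

That leaves the shifts against the level of the geometry. I take the dispersion term on its own: at B3LYP-D3(BJ)/def2-SVP, in electronic energy, the D3(BJ) dispersion term moves the barrier, counted from the reactant at its lowest located minimum, by 0.1 kcal/mol: the two values count as about the same. Now the next name on my list: from B3LYP-D3(BJ)/def2-SVP to M06-2X/6-311+G(d,p)//B3LYP-D3(BJ)/def2-SVP the barrier, counted from the reactant at its lowest located minimum, rises by 3.1 kcal/mol; both barriers are in electronic energy in the gas phase. I go on to the next one: from B3LYP-D3(BJ)/def2-SVP to ωB97X-D/def2-SVP//B3LYP-D3(BJ)/def2-SVP the barrier, counted from the reactant at its lowest located minimum, rises by 4.6 kcal/mol; both barriers are in electronic energy in the gas phase. I finish with the other basis set: from B3LYP-D3(BJ)/def2-SVP to ωB97X-D/def2-TZVP//B3LYP-D3(BJ)/def2-SVP the barrier, counted from the reactant at its lowest located minimum, rises by 3.3 kcal/mol; both barriers are in electronic energy in the gas phase.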